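The bonds to be made and broken stand in the labelled reaction `Clc1cccc([C:2]#[C:8][CH2:3][O:4][CH:5]=[CH2:7])c1>>Clc1cccc([C:2]([CH2:7][CH:5]=[O:4])=[C:8]=[CH2:3])c1`: C7-C2 is the new bond, and O4-C3 breaks. As drawn, from left to right, this step is a propargyl Claisen-type [3,3]-sigmatropic rearrangement to an allene.

What is the reactant? It is an ether whose oxygen, O4, carries two different carbon chains. On one side stands a vinyl group: C5, bonded to O4 and bearing one hydrogen, is joined by a double bond to the terminal methylene carbon C7. On the other side stands a propargyl chain: the methylene carbon C3 is bonded to O4 and to C8, and C8 is joined to C2 by a triple bond. C2 carries the aryl ring, a benzene ring with a chlorine atom meta to the alkyne.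

Which atoms take part? The new bond joins the vinyl terminus C7 to C2, the alkyne carbon that bears the aryl ring. C7, C5, O4, C3, C8 and C2 are the reacting atoms, and at the saddle point they form a ring of six atoms.

What becomes of the bonds between them? C5-O4 rises to a double bond, and C7-C5 drops to a single bond. C3-C8 rises to a double bond. C8-C2, a triple bond in the reactant, is a double bond in the product.

What is new in the product? It has an aldehyde group at C5, and an allene running from C2 through C8 to a terminal methylene at C3. C2 now bears the aryl ring and the methylene carbon C7, which links it to the aldehyde group.

Both barriers are electronic energies in the gas phase, counted from the reactant at its lowest located minimum, on geometries from B3LYP-D3(BJ)/def2-SVP. From B3LYP-D3(BJ)/def2-SVP to B3LYP-D3(BJ)/def2-TZVP this step's barrier goes from 29.5 kcal/mol to 28.0 kcal/mol: by -1.5 kcal/mol. That move has a median of -1.1 kcal/mol in its class (112 steps computed alike) and runs from -1.8 kcal/mol to +0.3 kcal/mol in eight of ten: this step lies inside that span. A next step of this class computed alike: its barrier at B3LYP-D3(BJ)/def2-SVP plus the class's median, give or take 1.4 kcal/mol, is what to expect at B3LYP-D3(BJ)/def2-TZVP: it held in eight of ten or more of these steps. For this step the sum is 28.4 kcal/mol and the barrier at B3LYP-D3(BJ)/def2-TZVP 28.0 kcal/mol: 0.4 kcal/mol apart, within the allowance.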